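Here is today's step, and you begin with the groups on its reacting atoms: `C1COC([C@H:7]2[O:9][O:2][O:4][CH2:1]2)O1>>[O+:4]([O-:2])=[CH2:1].C1COC([CH:7]=[O:9])O1`. The step drawn here, read from left to right, is a cycloreversion of a primary ozonide to a carbonyl oxide and a carbonyl compound. What sits on the reacting carbons? C1 is a methylene end, carrying two hydrogens and bonded to C7 and O4. C7 carries one hydrogen and is bonded to O9, to C1 and to a carbon of a second ring. That second ring has five members, two oxygens and three carbons, and its carbon on C7 stands between the two oxygens. And the ring of the ozonide itself? It also has five members: C7, O9, O2, O4 and C1, with a chain of three oxygens, O9, O2 and O4, running between the two carbons. Which bonds are gone on the product side? Two bonds break, C1-C7 and O2-O9, and the ozonide ring comes apart into two molecules. What do you get? One product is the carbonyl oxide `[CH2:1]=[O+:4][O-:2]`: C1-O4 rises to a double bond, O4 bears a formal positive charge, and O2, bonded to O4 alone, bears a formal negative charge. The other is the carbonyl compound `[O:9]=[CH:7]C1OCCO1`, an aldehyde: O9-C7 rises to a double bond. The comparison is of electronic energies in the gas phase; one set of geometries, optimised at B3LYP-D3(BJ)/def2-SVP, serves both levels; reaction energies are differences between the separate, relaxed molecules of the two sides. From M06-2X/def2-TZVP to ωB97M-V/def2-TZVP this step's reaction energy goes from 12.4 kcal/mol to 12.7 kcal/mol: the reaction energy shifts by +0.3 kcal/mol. Within the class, over 31 counted steps, the shift has its median at +0.8 kcal/mol; +0.4 kcal/mol to +1.1 kcal/mol holds eight of ten; among those counted, this step lies under that span. With a further step of this class in hand, its reaction energy at M06-2X/def2-TZVP plus 0.8 kcal/mol stands for the one at ωB97M-V/def2-TZVP; the margin is 0.4 kcal/mol, as far as that span reaches from the median; such a margin covers the move from one level to the other and says nothing of the error left at the second. On this step: 12.4 kcal/mol plus 0.8 kcal/mol gives 13.2 kcal/mol, against 12.7 kcal/mol at ωB97M-V/def2-TZVP; the difference, 0.5 kcal/mol, is outside the margin.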